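`c1ccc([N+:8](=[CH2:4])[O-:1])cc1.CO[CH:6]=[CH2:2]>>CO[C@H:6]1[CH2:4][N:8](c2ccccc2)[O:1][CH2:2]1`

`c1ccc([N+:8](=[CH2:4])[O-:1])cc1.O=C[CH:6]=[CH2:2]>>O=C[C@H:6]1[CH2:4][N:8](c2ccccc2)[O:1][CH2:2]1`

One class holds both reactions shown: taken from left to right as drawn, either one is a 1,3-dipolar cycloaddition of a nitrone to an alkene.

The single change between the two structures is the group on C6: a methoxy group in the methoxy member, a formyl group in the formyl member. On the left-hand side of each reaction stand two molecules. One is the same nitrone in both: C4, a methylene carbon, is double-bonded to N8, and N8 also carries the phenyl ring and O1, with a positive charge on N8 and a negative charge on O1. The other is an alkene whose double bond joins the methylene end C2 to C6. On the right-hand side stands one neutral molecule with a ring of five atoms: O1, C2, C6, C4 and N8 in that order around the ring. Two bonds are new on that side, C4-C6 and O1-C2. C4-N8 drops to a single bond, and C6-C2 drops to a single bond, so both double bonds of the left-hand side are gone, and the charges on N8 and O1 with them. The changed group sits directly on one of the atoms whose bonds change. On the left-hand side it is attached to the alkene carbon C6; on the right-hand side it is attached to the ring carbon C6, between C2 and C4.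

Reaction energies are ranked with their signs, the more negative being the lower, and not ranked at 1.0 kcal/mol or less apart; the reaction energies compared are electronic ones, for the gas phase; at neither level is a structure relaxed again: reactants and products stand as optimised at B3LYP-D3(BJ)/def2-SVP; a reaction energy is, for both members, the difference between the separate, relaxed molecules of the two sides, left-hand side subtracted from right-hand side.

At M06-2X/def2-TZVP the methoxy member shows a reaction energy of -32.8 kcal/mol, the formyl member one of -35.4 kcal/mol; the difference comes to 2.6 kcal/mol, and the lower value belongs to the formyl member.

Taken at ωB97M-V/def2-TZVP, the reaction energy is -34.1 kcal/mol in the methoxy member's case and -35.9 kcal/mol in the formyl member's; the difference comes to 1.8 kcal/mol, and the lower value belongs to the formyl member.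

The difference, the formyl member's reaction energy less the methoxy member's, is what a formal exchange would cost or give: the formyl member's reaction forwards together with the methoxy member's backwards.

Between M06-2X/def2-TZVP and ωB97M-V/def2-TZVP the shifts in reaction energy are -1.3 kcal/mol for the methoxy member, -0.5 kcal/mol for the formyl member; with its sign, the difference is -2.6 kcal/mol before and -1.8 kcal/mol after the change, 0.8 kcal/mol apart.

In this class, where 278 pairs of 342 reactions are counted, a reaction energy shifts by 1.5 kcal/mol in the median, a difference by 0.4 kcal/mol (sizes only); eight in ten differences change by 0.6 kcal/mol at most; for the 182 pairs that can be ranked at M06-2X/def2-TZVP, the ranking at ωB97M-V/def2-TZVP is the same in 168, reversed in none and too close to call in 14; that count includes this pair.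

On a further pair from this class, the difference at M06-2X/def2-TZVP serves as the estimate at ωB97M-V/def2-TZVP, to within 0.6 kcal/mol eight times out of ten; of the 182 ranked pairs the ranking survives in 168; for a single reaction energy the median shift is 1.5 kcal/mol, two times the difference's 0.4 kcal/mol or more; the counts compare one setting with the other and give no verdict on either level.

This pair's own difference changes by 0.8 kcal/mol between the two settings, outside the rule's 0.6 kcal/mol; at M06-2X/def2-TZVP as at ωB97M-V/def2-TZVP, the lower reaction energy belongs to the formyl member.

How often such an estimate holds was counted on some computed cases of the class; for further cases it may hold less often.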